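`CO[C:7](=O)[C@@:3]1(C)[CH:6]=[CH:4][C:8](c2ccc(Br)cc2)=[CH:1]1`

In the labelled reaction, C7-C6 forms and C7-C3 breaks: `CO[C:7](=O)[C@@:3]1(C)[CH:6]=[CH:4][C:8](c2ccc(Br)cc2)=[CH:1]1>>CO[C:7](=O)[C@@H:6]1[C:3](C)=[CH:1][C:8](c2ccc(Br)cc2)=[CH:4]1`. As drawn, from left to right, this step is a [1,5]-sigmatropic shift of an acyl group around a cyclopentadiene ring. The reactant, `CO[C:7](=O)[C@@:3]1(C)[CH:6]=[CH:4][C:8](c2ccc(Br)cc2)=[CH:1]1`, is a methyl ester built on a five-membered carbocycle. Its ring runs C3, C6, C4, C8, C1 and back to C3. C3 is the one saturated ring atom: it is quaternary, bonded to its ring neighbours C6 and C1, to a methyl group and to C7, the carbonyl carbon of the methoxycarbonyl group. The ring double bonds are drawn between C6 and C4 and between C8 and C1, and the single bond C4-C8 links them. C6, C4 and C1 each carry one hydrogen, and C8 carries a para-bromophenyl group. At the reacting atoms, then, C3 bears the methyl group and the ester, and its neighbour C6 bears a hydrogen. The product is `CO[C:7](=O)[C@H:6]1[CH:4]=[C:8](c2ccc(Br)cc2)[CH:1]=[C:3]1C`. The methoxycarbonyl group passes from C3 to the adjacent ring atom C6. C7 keeps its carbonyl oxygen and its methoxy group. Seen from C7, the point of attachment on the ring changes from a carbon that carries a methyl group to a carbon that carries a hydrogen. C6 becomes the saturated ring atom, holding its hydrogen, C7, C3 and C4 by single bonds. C3 keeps its methyl group and stays bonded to C6. C3-C1 rises to a double bond, and C4-C8 rises to a double bond as well. C6-C4 drops to a single bond, and C8-C1 drops to a single bond. The para-bromophenyl group stays on C8, which in the product is double-bonded to C4. In the product, C1 lies between the methyl-bearing C3 and the aryl-bearing C8, and C4 lies between C8 and the ester-bearing C6. C3 is a stereocentre in the reactant, and C6 is a stereocentre in the product. At B3LYP-D3(BJ)/def2-SVP in the gas phase: electronic energies, counted from the minimum at the reactant end of the path; a bond's progress is the share made of its change in Wiberg bond order between the path's two ends. The barrier comes to 28.3 kcal/mol, the reaction energy to -3.7 kcal/mol. The saddle point in numbers: C7-C6 1.90 Å (bond order 0.42) and C7-C3 1.91 Å (bond order 0.42). There the two forming and breaking bonds have come 49% of their way on the mean; in its class, 184 steps computed alike, the median is 49% and eight of ten lie between 48% and 52%: this step lies at that median. Halved at the median of their reaction energies, -2.7 kcal/mol, these steps show a median of 49% at the saddle points of the half with the lower reaction energies and of 50% in the other half: within a point of each other: in this class the two halves do not part; this step is of the half with the lower reaction energies. Beside two other classes computed alike, from the most downhill on, each with its median reaction energy and the median of how far the bonds have come at its saddle points: a 1,3-dipolar cycloaddition of a nitrile ylide to an alkyne, 207 steps: -86.8 kcal/mol, 19%; an uncatalysed four-centre hydrosilylation of an imine, 48 steps: -28.6 kcal/mol, 46%; this step's class, 184 steps: -2.7 kcal/mol, 49%. In this step's class the bonds have come within 3 points of the class's median in eight of ten or more of the steps: so much to allow for on a next step of the class.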